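`C/[C:8]([C:2](=[O:5])[NH:4]C)=[CH:6]/O`

Look at the ring of atoms in which the bonds change: at the saddle point the reacting atoms N4, C2, C8 and C6 close a ring of four. Here is the whole step, with its labels: `C/[C:8]([C:2](=[O:5])[NH:4]C)=[CH:6]/O>>C[C:8](=[C:2]=[O:5])[CH:6](O)[NH:4]C`. Read the reactant `C/[C:8]([C:2](=[O:5])[NH:4]C)=[CH:6]/O` with me. N4 is bonded to the carbonyl carbon C2, C2 is bonded to C8, and C8 carries a methyl group and a double bond to C6, the carbon that bears the hydroxyl group. What has to happen? The nitrogen walks across the ring. N4-C6 forms, and N4-C2 breaks. C8-C6 drops to a single bond, and C2-C8 rises to a double bond. In the product `C[NH:4][CH:6](O)[C:8](C)=[C:2]=[O:5]`, C2 is left with two double bonds, one to C8 and one to O5, while C6 now holds the hydroxyl group and the methylamino group side by side.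

Now you need an energy, and an energy always comes with a convention. For everything that I quote, the level is B3LYP-D3(BJ)/def2-SVP in the gas phase and the energies are given in electronic energy, unless something else is named; a barrier is counted from the minimum at the reactant end of the path. How high is the climb to this four-membered saddle point, and how does the number move when the same geometries are handed to other levels? The calculation answers in one line: on the geometries optimised at B3LYP-D3(BJ)/def2-SVP, the saddle point's and those of the minima on both sides, the barrier in electronic energy above the minimum at the reactant end of the path in the gas phase comes to 54.4 kcal/mol at B3LYP/def2-SVP, 54.2 kcal/mol at ωB97M-V/def2-TZVP and 54.2 kcal/mol at B3LYP-D3(BJ)/def2-SVP.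

Take the shifts one by one. What does the dispersion term do to the same functional and basis set? The calculation finds that at B3LYP-D3(BJ)/def2-SVP, in electronic energy, the D3(BJ) dispersion term moves the barrier, counted from the minimum at the reactant end of the path, by 0.2 kcal/mol, which counts as about the same. And what happens with the other functional and its basis set? Here going from B3LYP-D3(BJ)/def2-SVP to ωB97M-V/def2-TZVP//B3LYP-D3(BJ)/def2-SVP, in electronic energy in the gas phase, moves the barrier, counted from the minimum at the reactant end of the path, by 0.0 kcal/mol, which counts as about the same.

Where does the product end of the path lie? On the geometry's own level the calculation gives a reaction energy of 28.5 kcal/mol in electronic energy between the minima at the two ends of the path at B3LYP-D3(BJ)/def2-SVP in the gas phase. Leaving out the dispersion term gives a reaction energy of 28.8 kcal/mol in electronic energy between the minima at the two ends of the path at B3LYP/def2-SVP//B3LYP-D3(BJ)/def2-SVP in the gas phase. The last level gives a reaction energy of 24.5 kcal/mol in electronic energy between the minima at the two ends of the path at ωB97M-V/def2-TZVP//B3LYP-D3(BJ)/def2-SVP in the gas phase.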